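`CC(=O)/[CH:8]=[CH:2]/[CH:5]=[CH2:6].c1coc([CH:3]=[O:1])n1`

What can be read off the drawings before any number? The aldehyde `c1coc([CH:3]=[O:1])n1` carries an oxazole ring on its carbonyl carbon C3, and its oxygen is O1. It meets a diene whose chain runs C8, C2, C5, C6, with a methylene end at C6. In the acetyl member the diene is `CC(=O)/[CH:8]=[CH:2]/[CH:5]=[CH2:6]`, and the reaction is `CC(=O)/[CH:8]=[CH:2]/[CH:5]=[CH2:6].c1coc([CH:3]=[O:1])n1>>CC(=O)[C@H:8]1[CH:2]=[CH:5][CH2:6][C@@H:3](c2ncco2)[O:1]1`. In the 2-furyl member the diene is `c1coc(/[CH:8]=[CH:2]/[CH:5]=[CH2:6])c1`. Two bonds form in each, C6-C3 and C8-O1. The one change sits on C8: the varied group stands directly on an atom that takes up a new bond. C6 lies at the other end of the diene.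

What should such a group do to the barrier? The forecaster reasoned that the aldehyde would be the electron-poor partner and that the diene would supply the electron density. It expected the 2-furyl group to push density into the diene and toward C6, the atom that would have to reach the carbonyl carbon. It argued that the acetyl group would withdraw density and make C6 a poorer nucleophile. It concluded that an electron-poor diene would be mismatched with an electron-poor aldehyde. It expected the 2-furyl member to have the lower barrier and guessed a figure for the gap.

Unless something else is named, barriers are counted from the separated molecules and given in electronic energy, in the gas phase, at ωB97M-V/def2-TZVP//B3LYP-D3(BJ)/def2-SVP. On the direction of the effect, the blind forecast that the 2-furyl member would have the lower barrier holds: the barrier in electronic energy above the separated molecules at ωB97M-V/def2-TZVP//B3LYP-D3(BJ)/def2-SVP in the gas phase for the acetyl member, 22.8 kcal/mol, is higher than that for the 2-furyl member, 20.5 kcal/mol. How wide is the gap? The barrier in electronic energy above the separated molecules at ωB97M-V/def2-TZVP//B3LYP-D3(BJ)/def2-SVP in the gas phase of the acetyl member lies 2.3 kcal/mol above that of the 2-furyl member. The blind forecast of 5.0 kcal/mol for the gap by which the 2-furyl member would lie below the other, both barriers taken in electronic energy above the separated molecules at ωB97M-V/def2-TZVP//B3LYP-D3(BJ)/def2-SVP in the gas phase, came out 2.7 kcal/mol too large.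

What do the two transition states show, bond by bond? The group stands on C8. The next bond to ask about is C8-O1. How long is it at each saddle point? C8-O1 at the transition state of the acetyl member, 2.04 Å, is shorter than that bond at the transition state of the 2-furyl member, 2.16 Å. A second measure is the bond order: by bond order is meant the Wiberg bond order in the IAO basis, at B3LYP-D3(BJ)/def2-SVP. By that measure, the share of its change in bond order that C8-O1 has made at the transition state of the 2-furyl member, 30%, is smaller than that at the transition state of the acetyl member, 37%.

Then the other end of the diene, where nothing was changed. Does C6-C3 respond too? C6-C3 at the transition state of the 2-furyl member, 1.91 Å, is shorter than that bond at the transition state of the acetyl member, 1.99 Å. And its bond order? The share of its change in bond order that C6-C3 has made at the transition state of the 2-furyl member, 55%, and that at the transition state of the acetyl member, 50%, are about the same. How do the two new bonds stand against each other within one member? At the transition state of the 2-furyl member, C8-O1 is less advanced than C6-C3. And where on the path does the saddle point lie? The transition state is central in both members.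

Where does the step end? The reaction energy in electronic energy between the separate, relaxed molecules of the two sides at ωB97M-V/def2-TZVP//B3LYP-D3(BJ)/def2-SVP in the gas phase for the acetyl member, -26.9 kcal/mol, is lower than that for the 2-furyl member, -23.4 kcal/mol. The geometries come with energies of their own, and these can be set beside the barriers already given. The barrier in electronic energy above the separated molecules at B3LYP-D3(BJ)/def2-SVP in the gas phase for the acetyl member, 18.6 kcal/mol, is higher than that for the 2-furyl member, 17.2 kcal/mol.

Does the C6-C3 distance at the transition state go along with the barrier here?

In this pair the lower barrier in electronic energy above the separated molecules at ωB97M-V/def2-TZVP//B3LYP-D3(BJ)/def2-SVP in the gas phase goes with the shorter C6-C3 distance at the transition state.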